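The labels on `c1cc([C:2](/[CH:9]=[CH:6]\[CH:1]=[CH2:4])=[O:8])ccn1>>c1cc([C:2]2=[CH:9][CH:6]=[CH:1][CH2:4][O:8]2)ccn1` name the one bond to be made, C4-O8, and the bonds redrawn around it. The step drawn here, read from left to right, is a 6 pi electrocyclic ring closure. The reactant is an open-chain ketone. Its carbonyl carbon C2 is double-bonded to O8 and carries a pyridine ring, joined through the ring carbon opposite the ring nitrogen, and a chain of four carbons, C9, C6, C1 and C4. This chain is a conjugated diene that ends in the methylene carbon C4, and C2 and C1 stand cis across the double bond between C9 and C6. C9, C6 and C1 each bear one hydrogen. The new bond joins the methylene end C4 to the carbonyl oxygen O8. C2-O8 drops to a single bond, and C9-C2 rises to a double bond. C6-C9 drops to a single bond, and C1-C6 rises to a double bond. C4-C1 drops to a single bond. The product is a six-membered pyran ring with O8 as its one oxygen. C4 stands in this ring as a methylene carbon bonded to O8, and C2, the other neighbour of O8, carries the pyridine ring. The geometries are those optimised in the gas phase, and a solvent model enters by single-point energies on them; a barrier is counted from the reactant at its lowest located minimum; the level is B3LYP-D3(BJ)/def2-SVP throughout, and the kind of energy is electronic. For this step the calculation gives a barrier of 21.6 kcal/mol in a conductor-like polarizable continuum model of acetonitrile and of 21.0 kcal/mol in the SMD (solvation model based on density) continuum model of acetonitrile: a change of -0.6 kcal/mol. Across the 134 steps counted in this class, eight of ten shifts lie from -0.9 kcal/mol to -0.5 kcal/mol, around a median of -0.7 kcal/mol; this step belongs to those counted and lies within that span. As for a further step of this class, its barrier in the conductor-like model of acetonitrile less 0.7 kcal/mol stands for the one in the SMD model of acetonitrile, in most cases within 0.2 kcal/mol (so far does the span reach from its median); such a margin leaves each model's own error aside. For the step at hand, 21.6 kcal/mol less 0.7 kcal/mol gives 20.9 kcal/mol; in the SMD model of acetonitrile the calculation finds 21.0 kcal/mol; the two lie 0.1 kcal/mol apart, inside the margin; without the 0.7 kcal/mol of the rule the gap is 0.6 kcal/mol.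

How often such an estimate holds was counted on some computed cases of the class; for further cases it may hold less often.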